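Read from the drawing, a dimethylamide group and a methyl group sit on ring carbons right beside the atoms that react: `CN(C)C(=O)[C:10]1=[CH:9][CH2:11][C:8](C)=[CH:1][CH2:3]1>>CN(C)C(=O)[c:10]1[cH:3][cH:1][c:8](C)[cH:11][cH:9]1.[H][H]`. As drawn, from left to right, this step is a loss of dihydrogen from a cyclohexa-1,4-diene to an arene. The left side is one molecule, a six-membered carbon ring with its two substituents opposite each other. The dimethylamide group, joined through its carbonyl carbon, stands on C10, and C10 is bonded to C3 and C9. The methyl group stands on C8, and C8 is bonded to C11 and C1. C3 and C11 are the two methylene carbons of the ring, and they also stand opposite each other. C3 carries H3 and another hydrogen; C11 carries H11 and another hydrogen. The drawn double bonds of the reactant are C9-C10 and C1-C8. The right side holds two molecules, the arene and dihydrogen. The new bond is H3-H11, between the two hydrogens that leave the ring. The bonds that are gone are H3-C3 and C11-H11. In the arene, C3 and C11 each carry one hydrogen. C3-C1, C3-C10, C8-C11 and C11-C9, drawn single on the left, are ring bonds of the arene on the right. Reaction energies are differences between the separate, relaxed molecules of the two sides; one set of geometries, optimised at B3LYP-D3(BJ)/def2-SVP, serves both levels; the energies are electronic, in the gas phase. At B3LYP-D3(BJ)/def2-SVP this step's reaction energy is 0.4 kcal/mol; at ωB97M-V/def2-TZVP it is 2.8 kcal/mol; the shift is +2.4 kcal/mol. Within the class, over 117 counted steps, the median shift is +2.7 kcal/mol, with eight of ten between +2.3 kcal/mol and +3.5 kcal/mol; this step, one of those counted, lies inside that span. On a further step of the class, the estimate of the reaction energy at ωB97M-V/def2-TZVP is the value at B3LYP-D3(BJ)/def2-SVP plus 2.7 kcal/mol; 0.8 kcal/mol is the margin, that span's farthest reach from its median; such a margin covers the move from one level to the other and says nothing of the error left at the second. For this step the rule yields 0.4 kcal/mol plus 2.7 kcal/mol, that is 3.1 kcal/mol; the value computed at ωB97M-V/def2-TZVP is 2.8 kcal/mol; the difference, 0.3 kcal/mol, is inside the margin.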